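`F[C:4]([CH:3]=[CH2:9])=[CH2:2].O=C1C=C(F)C(=O)[CH:6]=[CH:8]1`

Student: How high is the barrier of this cycloaddition, and how does the number depend on the level at which it is evaluated?

Tutor: Look at the ring of atoms in which the bonds change. At the saddle point the reacting atoms C9, C3, C4, C2, C8 and C6 form a ring of six, and its shape is exo. Four of these carbons belong to the diene `C=CC(=C)F`, written with labels as `F[C:4]([CH:3]=[CH2:9])=[CH2:2]`; there C4 carries a fluorine. The other two, C6 and C8, are joined by a double bond in the quinone `O=C1C=CC(=O)C(F)=C1`, written with labels as `O=C1C=C(F)C(=O)[CH:6]=[CH:8]1`. That double bond lies on the side of the quinone ring that carries no fluorine.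

Now read the product, `O=C1C=C(F)C(=O)[C@@H:6]2[CH2:9][CH:3]=[C:4](F)[CH2:2][C@H:8]12`. C9-C6 forms and C2-C8 forms. C9-C3 drops to a single bond, C4-C2 drops to a single bond, and C6-C8 drops to a single bond. C3-C4 rises to a double bond. A new six-membered carbon ring is therefore fused to the quinone ring.

The saddle point and the minima on both sides of it were optimised at B3LYP-D3(BJ)/def2-SVP. Every other level is a single point on those geometries. One thing is open. What is the barrier at the geometry's own level and at each of the other levels?

A convention comes before any energy: unless something else is named, an energy here is an electronic energy at B3LYP-D3(BJ)/def2-SVP in the gas phase, and a barrier is counted from the separated molecules.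

Take the levels in the order of their names, beginning with the geometry's own level, then its functional in the other basis set, then the remaining levels one after another. What, then, are the barriers themselves? In the calculation, the barrier in electronic energy above the separated molecules in the gas phase, always with the saddle point and the minima on both sides as optimised at B3LYP-D3(BJ)/def2-SVP, comes to 10.7 kcal/mol at B3LYP-D3(BJ)/def2-SVP, 13.7 kcal/mol at B3LYP-D3(BJ)/def2-TZVP, 16.3 kcal/mol at M06-2X/def2-TZVP, 10.7 kcal/mol at PBE0-D3(BJ)/def2-TZVP and 17.1 kcal/mol at ωB97M-V/def2-TZVP.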